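What can be known before any calculation? A forecaster sees the structures and the bonds that change; it sees no energy and no length. The reaction as drawn is `O=c1o[cH:3][cH:5][cH:1][c:6]1Cl.C1CC1[C:4]#[CH:8]>>O=C1O[C@H:3]2[CH:5]=[CH:1][C@:6]1(Cl)[CH:8]=[C:4]2C1CC1`. The step drawn here, read from left to right, is a Diels-Alder reaction of a 2-pyrone with an alkyne. Partner A is `O=c1o[cH:3][cH:5][cH:1][c:6]1Cl`, which bears C1, C3, C5 and C6, and partner B is `[CH:8]#[C:4]C1CC1`, which bears C4 and C8. In partner A, C3 carries the ring oxygen and C6 carries the chlorine beside the carbonyl carbon. In partner B, C4 carries the cyclopropyl group and C8 is the terminal carbon. Two new bonds are drawn, C6-C8 and C3-C4, and C8-C4 is drawn triple on the left and double on the right.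

What could be reasoned from this alone? The forecaster judged partner A an electron-poor diene on account of its ester group and its chlorine. It thought the cyclopropyl group a weak donor to the alkyne. The forecaster concluded that the pairing would be well matched in neither direction of electron demand. It reasoned that the alkyne would have to bend substantially to reach the ring. From these points the forecaster inferred a figure for the barrier. The forecaster expected the two new bonds to stand unequal at the saddle point. It mistook C6 for the more electrophilic end of the diene, which in this pyrone is C3, and reasoned that the terminal carbon C8 would reach C6 readily. It thought the cyclopropyl group on C4 would hold C3-C4 back. The forecaster expected C6-C8 to be the shorter contact and C3-C4 to stay noticeably longer. It pictured the alkyne already bending at the saddle point. The forecaster concluded that the saddle point would sit in the middle of the path.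

What do the energies refer to? Barriers are counted from the separated molecules; unless something else is named they are given in electronic energy, in the gas phase, at PBE0-D3(BJ)/def2-TZVP//B3LYP-D3(BJ)/def2-SVP. The whole step has to be known next, and the calculation arrives at a reaction energy in electronic energy between the separate, relaxed molecules of the two sides at PBE0-D3(BJ)/def2-TZVP//B3LYP-D3(BJ)/def2-SVP in the gas phase that comes to -40.1 kcal/mol. What does it cost to bring the molecules into their saddle-point shapes? The electronic distortion energy of partner B at B3LYP-D3(BJ)/def2-SVP in the gas phase, 13.1 kcal/mol, is smaller than that of partner A, 21.0 kcal/mol. Against that cost stands an electronic interaction energy of -15.9 kcal/mol between the two distorted partners at the transition state at B3LYP-D3(BJ)/def2-SVP in the gas phase. How high, then, is the climb? One answer is a barrier in electronic energy above the separated molecules at B3LYP-D3(BJ)/def2-SVP in the gas phase that comes to 18.3 kcal/mol. The answer to set against the estimate is a barrier in electronic energy above the separated molecules at PBE0-D3(BJ)/def2-TZVP//B3LYP-D3(BJ)/def2-SVP in the gas phase that comes to 18.3 kcal/mol. The blind forecast of 28.0 kcal/mol for the barrier in electronic energy above the separated molecules at PBE0-D3(BJ)/def2-TZVP//B3LYP-D3(BJ)/def2-SVP in the gas phase lies 9.7 kcal/mol over the calculated value.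

How many stages does the path have? The path runs in one stage. What do the two contacts measure at its saddle point? The optimised structure has C6-C8 measuring 2.22 Å at the transition state. The forecast of 2.20 Å for C6-C8 is 0.02 Å shorter than the calculated value and counts as a hit. The same structure has C3-C4 measuring 2.18 Å. The forecast of 2.40 Å for C3-C4 is 0.22 Å longer than the calculated value. C6-C8 at the transition state, 2.22 Å, is longer than C3-C4, 2.18 Å. The yardstick for both is C6-C8 measuring 1.53 Å at the product end of the path and C3-C4 measuring 1.53 Å.

Lengths need a second measure beside them, and that measure needs a definition: the bond orders are of Wiberg's kind, in the IAO basis and the charges are IAO charges, at B3LYP-D3(BJ)/def2-SVP. The new bonds show a bond order of 0.33 for C6-C8 at the transition state and a bond order of 0.35 for C3-C4. The bond order of C6-C8 at the transition state, 0.33, and that of C3-C4, 0.35, are about the same. The old triple bond stands at a bond order of 2.41 for C8-C4 at the transition state. Inside the ring, the calculation has a bond order of 1.46 for C1-C5, a bond order of 1.36 for C6-C1 and a bond order of 1.37 for C5-C3. What remains to be known is the position of the saddle point on the path. C6-C8 has made 33% of its change in bond order, and C3-C4 has made 36% of its change in bond order. The two forming bonds have made 35% of their change in bond order on average. C3-C4 and C6-C8 are about equally far along at the transition state, with a synchronicity of 0.97 at the transition state. The blind forecast that the transition state would be central does not hold: the transition state is early.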